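Which groups sit next to the metal in this step? The drawing answers that: `C[C:4](c1cc(-c2ccc(F)cc2)cs1)=[O:6].[RuH:3]<-1<-2<-3<-4<-5<-6([N](S(c7ccc(C)cc7)(=O)=O)CC[NH2:5]6)<-[c]6([cH]1[cH]5[c]4([cH]3[cH]62)C)C(C)C>>C[C@@H:4](c1cc(-c2ccc(F)cc2)cs1)[OH:6].[Ru:3]<-1<-2<-3<-4<-56([NH:5]CC[N]6S(=O)(=O)c6ccc(C)cc6)<-[cH]6[cH]5[c]4([cH]1[cH]2[c]63C(C)C)C`. At the start Ru3 carries cymene and a tosylated ethylenediamine. Arrows in the drawing mark atoms through which ligands lend electrons to the metal, and neighbouring carbons with arrows are held side-on as one unit. Ru3 also holds H3, N5 holds H5, and the partner is a ketone whose C4-O6 carbonyl carries a methyl group and a sulfur-containing aromatic ring with a fluorophenyl group on it. As drawn, the step is a transfer of two hydrogens, one from ruthenium and one from nitrogen, to a carbonyl group. By the drawing, C4-H3 and O6-H5 form while Ru3-H3 and N5-H5 break. The ketone ends as an alcohol, and N5 keeps its other hydrogen. At the start and at the end the two drawn molecules make up one complex. OrbMol v2 (a neural network potential) gave both energies and geometries. The aromatic ring on C4 points away from the ring ligand of Ru3, and the opposite arrangement was not computed.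

The forecaster had the structures, the type of step, the method and a remark on the start, and no number. The forecaster read the step as one concerted delivery, with H3 leaving the metal for C4 while the acidic H5 on N5 went to O6. It reasoned that the ketone stayed off the metal, held at the outset by a hydrogen bond from H5 to O6, and it judged that this pre-organised pair left only a small electronic barrier. It expected the electron-rich sulfur ring to make C4 a poorer hydride acceptor, added a little for a lost attractive contact between cymene hydrogens and that ring, and gave the fluorophenyl group little weight. The forecaster pictured an asynchronous saddle point, with hydride transfer leading and proton transfer trailing, C4-H3 well formed, and Ru3-H3 stretched only a little as the hydride stayed partly bridged. For the overall energy, it weighed the donation from nitrogen to the metal and the strong new carbon-hydrogen and oxygen-hydrogen bonds against the lost conjugation of the ketone and the broken metal-hydride bond. It also assumed that the alcohol stayed hydrogen-bonded to the basic N5, and it reasoned that the step ended slightly uphill.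

Now read the calculation, starting with its geometry. The hydride still bridges metal and carbon at the saddle point, nearer to carbon, while the proton is on the move. C4-H3 measures 1.21 Å at the top, and Ru3-H3 measures 1.89 Å at the top. O6-H5 measures 1.30 Å at the top, while N5-H5 is 1.19 Å at the top. Ru3-N5 is 2.09 Å at the top, and O6-C4 stands at 1.33 Å at the top. At the top the angle Ru3-H3-C4 comes to 148°, and the angle N5-H5-O6 measures 166° at the top. No bond lengths are given for the start and the end, as too few were checked. The path runs through to the alcohol, and it is less sure that no ion pair, with the hydride alone moved, lies on the way behind a saddle point of its own.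

The energies come next. OrbMol v2 was fitted to ωB97M-V/def2-TZVPD; a small network trained at that level on similar steps corrected its electronic energies. Electronic energies include no zero-point energy, and a hydrogen moves in this step. Barriers are counted from the starting minimum, in gas-phase electronic energy. The step takes a climb of 15.9 kcal/mol to the saddle point. The barrier counts from one conformer and arrangement of the partners, and a lower one is not ruled out. Counted from the start, the final form is 7.0 kcal/mol higher.

Now set the forecast beside these figures. The guess for the barrier, 9.0 kcal/mol, proved 6.9 kcal/mol too low, and on end minus start the forecaster offered 2.0 kcal/mol, which is 5.0 kcal/mol too low. On C4-H3 at the transition state the forecaster gave 1.50 Å, which is 0.29 Å too long, and for Ru3-H3 at the transition state the forecast came to 1.72 Å, 0.17 Å too short.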